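How far along its path does the saddle point of this step lie, and where does that stand among the steps of its class?

In `[CH:4]#[CH:6].C[B:1](Br)[Br:8]>>C[B:1](Br)/[CH:4]=[CH:6]\[Br:8]`, the two reacting carbons C4 and C6 each carry one hydrogen and are bonded otherwise only to each other, while the boron B1 carries a methyl group and two bromine atoms, of which Br8 is the one that reacts. Ethyne, `[CH:4]#[CH:6]`, has the triple bond C4-C6 as its whole carbon skeleton, and neither of its carbons bears a substituent. Its partner, `C[B:1](Br)[Br:8]`, is dibromo(methyl)borane: three substituents stand on B1, namely the methyl group, Br8 and a second bromine atom without a label. Neither reactant carries a formal charge. The product, `C[B:1](Br)/[CH:4]=[CH:6]\[Br:8]`, is an alkene with boron on one carbon and bromine on the other, again without a formal charge. As drawn, from left to right, this step is a haloboration of an alkyne, boron and the halogen adding to one side over four centres.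

Now the account of the bonds, read from the drawings. Two bonds form and one breaks: C4-B1 forms, C6-Br8 forms and B1-Br8 breaks. C4-C6 is drawn triple in ethyne and double in the product. The boron has three substituents on both sides of the arrow: the methyl group and the unlabelled bromine atom stay on B1, and C4 takes the place of Br8. The bonds from boron to these two groups stand in neither list of change. Br8 has changed its partner, from the boron B1 to the carbon C6. In the product, C4 bears a hydrogen, B1 and C6, and C6 bears a hydrogen, Br8 and C4. Each alkyne carbon has thus taken up exactly one new substituent, boron on C4 and bromine on C6, and each keeps its hydrogen. The reacting atoms are four: B1, Br8, C4 and C6. How far have C4-B1, C6-Br8 and B1-Br8 come at the saddle point?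

How far a bond has come means the share that it has made of its change in Wiberg bond order between the path's two ends; energies are electronic, at B3LYP-D3(BJ)/def2-SVP, in the gas phase, counted from the complex of the two partners. The barrier comes to 15.8 kcal/mol, the reaction energy to -22.3 kcal/mol. The saddle point in numbers: C4-B1 1.74 Å (bond order 0.60), C6-Br8 2.66 Å (bond order 0.19) and B1-Br8 2.11 Å (bond order 0.82). At the saddle point the three forming and breaking bonds have come 36% of their way on the mean; its class, 35 steps computed alike, has a median of 41%, with eight of ten from 36% to 46%: this step lies at the lower edge of that span, within a point of its end. These steps split at their median reaction energy, -12.2 kcal/mol: the more downhill half has its saddle points at a median of 40%, the other half at 43%: in this class the bonds have come less far at the saddle points of the more downhill steps; this step is of the more downhill half. Its class beside two others computed alike, in the order of their median reaction energies; each gives that median and the median of how far the bonds have come at the saddle points: 292 steps of the kind a [4+2] cycloaddition of an alpha-oxoketene with an alkyne to a 4H-pyran-4-one: -58.4 kcal/mol, 24%; this step's own class, 35 steps: -12.2 kcal/mol, 41%; 98 steps of the kind a loss of carbon dioxide from a 1,3,4-oxadiazol-2(3H)-one to a nitrile imine: +38.4 kcal/mol, 69%. Eight of ten or more of the steps of this step's class keep within 5 points of its median; allow for as much on a next step of the class; less far the more downhill that next step is.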